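On seeing `[H]/N=[C:9]1\[O:8][CH2:4][C@@H:2]1N`, the forecaster pictured a four-membered ring that would split into two double-bonded fragments in one event. The forecaster reasoned that release of ring tension would keep the cost below that of plain bond breaking. It reasoned also that two sigma bonds would have to be given up thermally with no catalyst, and it expected the barrier to stay considerable on that account. The amino group on C2 was thought to matter in two respects. The forecaster argued that C2 would take on p character as its bond to C9 stretched, and that the nitrogen lone pair would then feed into the developing pi system between C2 and C4. The forecaster mistakenly thought that this donation would stabilise any positive charge arising at C4 as the oxygen drew electron density toward its own fragment, whereas such donation stabilises positive charge at C2, the carbon that bears the amino group. The carbon-oxygen bond was therefore expected to be the more stretched of the two at the transition state, and the carbon-carbon bond was expected to be clearly stretched as well, though to a smaller length. The forecaster judged that the same donation would bring the barrier down relative to an unsubstituted ring. The forecaster assumed two closed-shell products of reasonable stability, and it concluded that the transition state should be central, neither early nor late.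

The drawn structures fix the bookkeeping. The whole step is `[H]/N=[C:9]1\[O:8][CH2:4][C@@H:2]1N>>N[CH:2]=[CH2:4].N=[C:9]=[O:8]`. In the reactant the ring consists of C2, C4, O8 and C9; C2 carries the amino group, and C9 carries the exocyclic imine nitrogen. C2-C9 breaks and C4-O8 breaks. C2-C4 rises to a double bond, and O8-C9 rises to a double bond. The products are `C=CN` and `N=C=O`. The four reacting atoms form a ring of four atoms at the transition state.

Bond orders (Wiberg, IAO basis) and IAO charges are ours, at B3LYP-D3(BJ)/def2-SVP on the geometries of the data set of Grambow, Pattanaik and Green, as is any energy named at that level. The saddle point and the energies at ωB97X-D3/def2-TZVP are that set's own: electronic energies with zero-point energy in the gas phase, each side as the set optimised it, the molecules of a side together as one complex. The set checked that the motion of the imaginary mode fits the bonds that change, and it reports no path followed down from the saddle point.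

The geometry comes before the energies. The reactant ring has C2-C9 measuring 1.52 Å in the reactant and C4-O8 measuring 1.45 Å. The saddle point shows C2-C9 at 1.74 Å and C4-O8 at 2.08 Å at the transition state, and its vibrational analysis gives a single imaginary frequency of 880i cm-1. On the bond orders of the two breaking bonds: the bond order of C4-O8 at the transition state, 0.26, is smaller than that of C2-C9, 0.55. On how far each breaking bond has changed: C2-C9 has made 41% of its change in bond order at the transition state, and C4-O8 has made 72% of its change in bond order. On the two compared: C4-O8 is further along than C2-C9 at the transition state. On the pair as a whole: on average the two breaking bonds stand at 56% of their change in bond order at the transition state. The two bonds that stay in the fragments appear as C2-C4 with a bond order of 1.21 and O8-C9 with a bond order of 1.33.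

The charges show where electron density sits. For the oxygen the calculation gives -0.38 e on O8 in the reactant and -0.53 e on O8 at the transition state. For its carbon partner in the heterocumulene fragment it gives 0.33 e on C9 in the reactant and 0.42 e on C9 at the transition state. For the methylene carbon it gives -0.05 e on C4 in the reactant and -0.04 e on C4 at the transition state.

The energies come next. The calculation gives a barrier above the reactant that comes to 52.2 kcal/mol. For the step as a whole it gives a -17.8 kcal/mol reaction energy. The back reaction, in which the two products close the ring again, has a 70.0 kcal/mol reverse barrier above the products' complex.

The verdicts can now be taken item by item. On the carbon-carbon bond: the blind forecast of 2.05 Å for C2-C9 at the transition state came out 0.31 Å too long. On the carbon-oxygen bond: the forecast of 2.15 Å for C4-O8 came out 0.07 Å too long, which counts as a hit. On the position of the saddle point: the blind forecast that the transition state would be central holds: the saddle point is central. On the height of the barrier: the blind forecast of 37.0 kcal/mol for the barrier came out 15.2 kcal/mol too low.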